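On the left of `C/[N:9]=[C:3](\c1cccnc1)[O:5][C:6](C)=O>>C[N:9]([C:3](c1cccnc1)=[O:5])[C:6](C)=O`, C3 carries a pyridine ring and stands between N9 and O5, a methyl group sits on N9, and an acetyl group sits on O5. As drawn, from left to right, this step is a Mumm rearrangement. C3 has no hydrogen: it is joined to N9 by a double bond, to O5 by a single bond, and to a carbon of the ring. The pyridine ring is six-membered, and the carbon that holds C3 is separated from the ring nitrogen by one further ring carbon. The ring nitrogen carries no group and has no bond on the list of changes. N9 has two neighbours, C3 and the carbon of its methyl group, and it holds a lone pair. O5 also has two neighbours, C3 and C6. C6 is the carbonyl carbon of the acetyl group, with a methyl group, a doubly bonded oxygen and O5 around it. The four atoms N9, C3, O5 and C6 form an open chain in the reactant, with N9 at one end and C6 at the other. Four bonds change along that chain. N9-C6 forms, joining the two ends. O5-C6 breaks, and the acetyl group is lost from O5. C3-O5 rises to a double bond. C3-N9 drops to a single bond. The product is an imide: N9 bears three carbons, those of the methyl group, C3 and C6, and O5 is a carbonyl oxygen on C3, which still holds the pyridine ring. Geometries from B3LYP-D3(BJ)/def2-SVP; on them electronic energies in the gas phase, barriers from the reactant at its lowest located minimum. From B3LYP-D3(BJ)/def2-SVP to ωB97M-V/def2-TZVP this step's barrier goes from 17.2 kcal/mol to 19.6 kcal/mol: by +2.4 kcal/mol. In its class, 52 steps computed alike, the same change comes to +1.9 kcal/mol in the median and to between +0.8 kcal/mol and +2.8 kcal/mol in eight of ten: this step lies inside that span. What to allow for on a next step of this class computed alike: 1.1 kcal/mol around the barrier at B3LYP-D3(BJ)/def2-SVP with the class's median added, as in eight of ten or more of these steps. For this step too the sum came within the allowance: 19.1 kcal/mol, 0.5 kcal/mol from its barrier at ωB97M-V/def2-TZVP; with nothing added the two barriers lie 2.4 kcal/mol apart; this step is one of the 52 steps counted.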